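`c1ccc([C@H:9]2[CH:4]=[CH:7][CH2:8]2)nc1>>c1ccc(/[CH:9]=[CH:4]/[CH:7]=[CH2:8])nc1`

`c1ccc(C[C@H:9]2[CH:4]=[CH:7][CH2:8]2)cc1>>c1ccc(C/[CH:9]=[CH:4]/[CH:7]=[CH2:8])cc1`

Read from left to right, both reactions drawn here are of one class: each is an electrocyclic ring opening of a cyclobutene.

Single change between the two: the group on C9. The 2-pyridyl member has a pyridine ring bonded straight to C9 through the ring carbon next to the ring nitrogen. The benzyl member has a methylene carbon on C9, and that methylene carries a phenyl ring, leaving one carbon between the phenyl ring and C9.

Each reactant is a cyclobutene: a four-membered carbon ring with one double bond. Going round the ring, the same in both members: C9 is bonded to C4, C4 is double-bonded to C7, C7 is bonded to C8, and C8 closes back onto C9. C9 is a stereocentre holding one hydrogen, and C8 is the ring methylene.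

In both members C9-C8 breaks and the ring opens. No new bond joins atoms that were apart. In the same step C9-C4 rises to a double bond, C7-C8 rises to a double bond, and C4-C7 drops to a single bond. The changed group sits on C9 itself, one end of the breaking bond.

Each product is an open-chain conjugated diene running C9, C4, C7, C8, with a methylene end at C8 and the C9-C4 double bond drawn trans. The group stays on C9.

A gap is called only where it is larger than 1.0 kcal/mol; one set of geometries, from the gas phase, serves both media; the barriers are given in electronic energy, all of them at B3LYP-D3(BJ)/def2-SVP; either member's barrier starts from the reactant at its lowest located minimum.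

In the gas phase one finds a barrier of 28.3 kcal/mol for the 2-pyridyl member and of 33.4 kcal/mol for the benzyl member, a gap of 5.1 kcal/mol with the 2-pyridyl member as the lower.

The 2-pyridyl member comes to a barrier of 27.9 kcal/mol in a conductor-like polarizable continuum model of acetonitrile, the benzyl member to one of 33.0 kcal/mol; the gap is 5.1 kcal/mol, and the lower barrier is the 2-pyridyl member's.

Going from the gas phase to the conductor-like model of acetonitrile, the barrier of the 2-pyridyl member moves by -0.4 kcal/mol, that of the benzyl member by -0.4 kcal/mol; the gap, the benzyl member's barrier less the 2-pyridyl member's, stays at +5.1 kcal/mol: unchanged to the tenth.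

With 177 pairs of 120 reactions of this class counted, by size, the median move is 0.2 kcal/mol for a barrier and 0.2 kcal/mol for a gap, and eight gaps of ten move by 0.4 kcal/mol or less; 110 of the pairs have a gap that is called in the gas phase: in the conductor-like model of acetonitrile the order is kept in 108 of these, turned round in none and too close to call in 2; this pair is among those counted.

When a further pair of the class is taken up, what the gap is in the gas phase serves as the estimate in the conductor-like model of acetonitrile, and eight of ten stay within 0.4 kcal/mol of that; a barrier's own median move, 0.2 kcal/mol, does not exceed a gap's 0.2 kcal/mol; none of these numbers says how accurate the continuum model is.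

For this pair the gap's move is 0.0 kcal/mol: within the 0.4 kcal/mol that covers eight cases of ten; the 2-pyridyl member has the lower barrier in the gas phase and in the conductor-like model of acetonitrile alike: the order holds.

How often such an estimate holds was counted on some computed cases of the class; for further cases it may hold less often.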